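`COC(=O)[C:5](S(C)(=O)=O)=[N+:4]=[N-:6].CO[C:2]#[CH:8]`

Let us begin with the ring in which the bonds change: at the saddle point of this step the reacting atoms form a ring of five atoms, C5, N4, N6, C2 and C8. You can find each of them by its label in the reaction as drawn: `COC(=O)[C:5](S(C)(=O)=O)=[N+:4]=[N-:6].CO[C:2]#[CH:8]>>COC(=O)[C@:5]1(S(C)(=O)=O)[N:4]=[N:6][C:2](OC)=[CH:8]1`. As drawn, from left to right, this step is a 1,3-dipolar cycloaddition of a diazo compound to an alkyne.

What can you read off the structures? C5 carries the ester group and the methanesulfonyl group, and the chain N4 and N6 hangs on it. In the other molecule, C2 carries the methoxy group and C8 carries a hydrogen. The new bond C5-C8 forms, and the new bond N6-C2 forms. C5-N4 drops to a single bond. C8-C2 is triple on the left and double on the right.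

The saddle point and the minima on both sides were optimised at B3LYP-D3(BJ)/def2-SVP, and every other level is a single point on those geometries. So how high is the barrier, level by level, and how far apart do the numbers lie? What follows is electronic energy at B3LYP-D3(BJ)/def2-SVP in the gas phase wherever nothing else is named, with each barrier counted from the separated molecules. On that footing the calculation has a 15.5 kcal/mol barrier in electronic energy above the separated molecules at B3LYP-D3(BJ)/def2-SVP in the gas phase.

What comes with a change of basis set alone? You get a 20.1 kcal/mol barrier in electronic energy above the separated molecules at B3LYP-D3(BJ)/def2-TZVP//B3LYP-D3(BJ)/def2-SVP in the gas phase. And with a change of functional alone, on the same basis set? Here you read a 15.8 kcal/mol barrier in electronic energy above the separated molecules at PBE0-D3(BJ)/def2-SVP//B3LYP-D3(BJ)/def2-SVP in the gas phase. Next comes a 24.3 kcal/mol barrier in electronic energy above the separated molecules at M06-2X/def2-TZVP//B3LYP-D3(BJ)/def2-SVP in the gas phase. The last name appears with two basis sets, and the first of them gives a 21.9 kcal/mol barrier in electronic energy above the separated molecules at ωB97X-D/6-311+G(d,p)//B3LYP-D3(BJ)/def2-SVP in the gas phase. The second gives a 24.7 kcal/mol barrier in electronic energy above the separated molecules at ωB97X-D/def2-TZVP//B3LYP-D3(BJ)/def2-SVP in the gas phase.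

Now the two ends of the step, in the same order. The geometry's own level has a reaction energy of -61.2 kcal/mol in electronic energy between the separate, relaxed molecules of the two sides at B3LYP-D3(BJ)/def2-SVP in the gas phase. Next stands a reaction energy of -51.9 kcal/mol in electronic energy between the separate, relaxed molecules of the two sides at B3LYP-D3(BJ)/def2-TZVP//B3LYP-D3(BJ)/def2-SVP in the gas phase. Then you have a reaction energy of -68.9 kcal/mol in electronic energy between the separate, relaxed molecules of the two sides at PBE0-D3(BJ)/def2-SVP//B3LYP-D3(BJ)/def2-SVP in the gas phase. After that comes a reaction energy of -53.6 kcal/mol in electronic energy between the separate, relaxed molecules of the two sides at M06-2X/def2-TZVP//B3LYP-D3(BJ)/def2-SVP in the gas phase. The final pair opens with a reaction energy of -60.3 kcal/mol in electronic energy between the separate, relaxed molecules of the two sides at ωB97X-D/6-311+G(d,p)//B3LYP-D3(BJ)/def2-SVP in the gas phase. It closes with a reaction energy of -56.4 kcal/mol in electronic energy between the separate, relaxed molecules of the two sides at ωB97X-D/def2-TZVP//B3LYP-D3(BJ)/def2-SVP in the gas phase.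

And each barrier against the geometry's own level? Take the basis set step again: in electronic energy in the gas phase, the change from B3LYP-D3(BJ)/def2-SVP to B3LYP-D3(BJ)/def2-TZVP//B3LYP-D3(BJ)/def2-SVP raises the barrier, counted from the separated molecules, by 4.6 kcal/mol. For the second name, in electronic energy in the gas phase, the change from B3LYP-D3(BJ)/def2-SVP to PBE0-D3(BJ)/def2-SVP//B3LYP-D3(BJ)/def2-SVP moves the barrier, counted from the separated molecules, by 0.3 kcal/mol, which counts as about the same. For the third, in electronic energy in the gas phase, the change from B3LYP-D3(BJ)/def2-SVP to M06-2X/def2-TZVP//B3LYP-D3(BJ)/def2-SVP raises the barrier, counted from the separated molecules, by 8.8 kcal/mol. With the last name, in electronic energy in the gas phase, the change from B3LYP-D3(BJ)/def2-SVP to ωB97X-D/6-311+G(d,p)//B3LYP-D3(BJ)/def2-SVP raises the barrier, counted from the separated molecules, by 6.4 kcal/mol. Finally, in electronic energy in the gas phase, the change from B3LYP-D3(BJ)/def2-SVP to ωB97X-D/def2-TZVP//B3LYP-D3(BJ)/def2-SVP raises the barrier, counted from the separated molecules, by 9.2 kcal/mol.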